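In `Cl[C:10]1=[CH:11][CH:4]=[CH:3][CH2:12][CH2:5]1.CN1C(=O)[CH:9]=[CH:13]C1=O>>Cl[c:10]1[cH:11][cH:4][cH:3][cH:12][cH:5]1.CN1C(=O)[CH2:9][CH2:13]C1=O`, where between the two ends of the path does the saddle point lie?

The step drawn here, read from left to right, is a transfer of two hydrogens from a dihydroarene to an alkene, drawn as one step. Partner A is `Cl[C:10]1=[CH:11][CH:4]=[CH:3][CH2:12][CH2:5]1`, which bears C3, C4, C5, H5, H12, C10, C11 and C12, and partner B is `CN1C(=O)[CH:9]=[CH:13]C1=O`, which bears C9 and C13.

The ring of partner A has six members. In it, C12 carries H12, its neighbour C5 carries H5, and the chlorine stands on C10, which is bonded to C5. Partner B has a five-membered ring with a methyl group on the nitrogen, and in that ring C9 and C13 are doubly bonded to each other, each flanked by a carbonyl group. Two bonds form, H12-C9 and H5-C13, and two break, H12-C12 and C5-H5. C9-C13 drops to a single bond. The ring of partner A ends as the ring of `Clc1ccccc1`. Which partner gives electrons, and what does each partner pay in bending?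

The optimised saddle point has lengths of 1.43 Å for H12-C9 and 1.53 Å for H5-C13 and 1.32 Å for H12-C12 and 1.27 Å for C5-H5 at the transition state. The two breaking bonds start from H12-C12 at 1.11 Å at the reactant end of the path and C5-H5 at 1.10 Å. The two forming bonds end at H12-C9 at 1.10 Å at the product end of the path and H5-C13 at 1.10 Å.

Charges are IAO charges and bond orders are Wiberg bond orders in the IAO basis, at B3LYP-D3(BJ)/def2-SVP. How far has each bond come? The four forming and breaking bonds have made 40% of their change in bond order on average at the transition state, and C5-H5 and H5-C13 are about equally far along at the transition state. On the forming side, the bond order of H12-C9 at the transition state, 0.39, is larger than that of H5-C13, 0.32. On the breaking side, the bond order of H12-C12 at the transition state, 0.51, is smaller than that of C5-H5, 0.59. This places the saddle point on the path: the saddle point is early. Along the path the bonds change in one stage, with a synchronicity of 0.94 at the transition state.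

Now the electrons. On the orbitals, the gap from the HOMO of partner B to the LUMO of partner A at B3LYP-D3(BJ)/def2-SVP, 6.5 eV, is larger than the gap from the HOMO of partner A to the LUMO of partner B at B3LYP-D3(BJ)/def2-SVP, 3.1 eV. In partner B, the charges run from C9 with a charge of -0.17 e at the reactant end of the path to C9 with a charge of -0.24 e at the transition state. For its neighbour the values are C13 with a charge of -0.15 e at the reactant end of the path and C13 with a charge of -0.24 e at the transition state.

Turning to energies, unless something else is named, an energy here is an electronic energy at ωB97M-V/def2-TZVP on geometries from B3LYP-D3(BJ)/def2-SVP in the gas phase, and a barrier is counted from the complex of the two partners. What does bending each partner into shape cost? The electronic distortion energy of partner A at B3LYP-D3(BJ)/def2-SVP in the gas phase, 31.8 kcal/mol, is larger than that of partner B, 10.8 kcal/mol. Beside this stands an electronic interaction energy of -26.9 kcal/mol between the two distorted partners at the transition state at B3LYP-D3(BJ)/def2-SVP in the gas phase.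

How high is the step? The climb comes out as a barrier in electronic energy above the complex of the two partners at ωB97M-V/def2-TZVP//B3LYP-D3(BJ)/def2-SVP in the gas phase that comes to 34.3 kcal/mol. Where does it end? The path closes with a reaction energy of -41.5 kcal/mol in electronic energy between the minima at the two ends of the path at ωB97M-V/def2-TZVP//B3LYP-D3(BJ)/def2-SVP in the gas phase.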